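Read the groups off the two partners, `[CH2:3]=[N+:7]([O-:5])c1ccccc1` and `[CH2:9]=[CH:8]OC(C)=O`. In the first, N7 carries a phenyl ring and the oxygen O5, and a double bond joins it to C3, a bare methylene end. In the second, C8 carries the acetoxy group and C9 is a bare methylene end. The change is drawn as `c1ccc([N+:7](=[CH2:3])[O-:5])cc1.CC(=O)O[CH:8]=[CH2:9]>>CC(=O)O[C@H:8]1[O:5][N:7](c2ccccc2)[CH2:3][CH2:9]1`. As drawn, from left to right, this step is a 1,3-dipolar cycloaddition of a nitrone to an alkene. Two bonds form, C3-C9 and O5-C8. C3-N7 drops to a single bond, and so does C9-C8. The product ring has five atoms, O5, N7, C3, C9 and C8, with the acetoxy group on the carbon beside the ring oxygen and the phenyl ring still on nitrogen. The transition state here is the endo one.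

The forecaster judged the alkene only moderately activated because its ester oxygen should be a weaker donor than an ether oxygen. The forecaster reasoned that two strong sigma bonds should replace two pi bonds, and it expected a clearly exothermic step.

How high is the climb? The setting, unless another is named: electronic energy, ωB97M-V/def2-TZVP//B3LYP-D3(BJ)/def2-SVP, the gas phase, with a barrier measured from the separated molecules. The calculation finds a barrier that comes to 12.5 kcal/mol above the separated molecules, in electronic energy at ωB97M-V/def2-TZVP//B3LYP-D3(BJ)/def2-SVP in the gas phase. The blind forecast of 15.0 kcal/mol for the barrier in electronic energy above the separated molecules at ωB97M-V/def2-TZVP//B3LYP-D3(BJ)/def2-SVP in the gas phase proved 2.5 kcal/mol too high.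

That number is bare electronic energy. Zero-point energy is the vibrational energy that a molecule keeps even at absolute zero. With that term in place, the saddle point stands at a barrier that comes to 14.3 kcal/mol above the separated molecules, in electronic energy with zero-point energy at ωB97M-V/def2-TZVP//B3LYP-D3(BJ)/def2-SVP in the gas phase. Enthalpy comes next, with a barrier that comes to 13.6 kcal/mol above the separated molecules, in enthalpy at ωB97M-V/def2-TZVP//B3LYP-D3(BJ)/def2-SVP in the gas phase. The free energy shows a barrier that comes to 27.8 kcal/mol above the separated molecules, in free energy (harmonic, 1 atm) at ωB97M-V/def2-TZVP//B3LYP-D3(BJ)/def2-SVP in the gas phase. Treating the low modes after Grimme gives a barrier that comes to 28.6 kcal/mol above the separated molecules, in free energy (low modes after Grimme, 1 atm) at ωB97M-V/def2-TZVP//B3LYP-D3(BJ)/def2-SVP in the gas phase. A change of standard state gives a barrier that comes to 25.9 kcal/mol above the separated molecules, in free energy (harmonic, 1 M) at ωB97M-V/def2-TZVP//B3LYP-D3(BJ)/def2-SVP in the gas phase, and with the Grimme treatment as well the figure is a barrier that comes to 26.8 kcal/mol above the separated molecules, in free energy (low modes after Grimme, 1 M) at ωB97M-V/def2-TZVP//B3LYP-D3(BJ)/def2-SVP in the gas phase.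

Now the starting point of the count. The two partners can also begin as the complex they form, and from there the calculation has a barrier that comes to 17.0 kcal/mol above the complex of the two partners, in electronic energy at ωB97M-V/def2-TZVP//B3LYP-D3(BJ)/def2-SVP in the gas phase. The same saddle point, taken as a free energy from that complex, stands at a barrier that comes to 19.9 kcal/mol above the complex of the two partners, in free energy (harmonic, 1 atm) at ωB97M-V/def2-TZVP//B3LYP-D3(BJ)/def2-SVP in the gas phase.

Last comes where the step leads. The path ends with a reaction energy of -37.3 kcal/mol between the minima at the two ends of the path, in electronic energy at ωB97M-V/def2-TZVP//B3LYP-D3(BJ)/def2-SVP in the gas phase. The geometry method shows a reaction energy of -32.8 kcal/mol between the minima at the two ends of the path, in electronic energy at B3LYP-D3(BJ)/def2-SVP in the gas phase. The calculation has a reaction energy of -46.2 kcal/mol between the separate, relaxed molecules of the two sides, in electronic energy at ωB97M-V/def2-TZVP//B3LYP-D3(BJ)/def2-SVP in the gas phase. The blind forecast of -26.0 kcal/mol for the reaction energy in electronic energy between the separate, relaxed molecules of the two sides at ωB97M-V/def2-TZVP//B3LYP-D3(BJ)/def2-SVP in the gas phase proved 20.2 kcal/mol too high.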